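The bonds to break in `c1coc([C@@H:1]2[CH:5]=[CH:3][CH2:6][N:2]=[N:8]2)c1>>c1coc(/[CH:1]=[CH:5]\[CH:3]=[CH2:6])c1.[N:8]#[N:2]` are C1-N8 and C6-N2, and none has to be made between atoms that stood apart. As drawn, from left to right, this step is a retro-Diels-Alder loss of dinitrogen from a 3,6-dihydropyridazine to a diene. The reactant is a six-membered ring of four carbons and two neighbouring nitrogens, with one carbon-carbon double bond and one nitrogen-nitrogen double bond. N8 is bonded to C1, which carries one hydrogen and a furan ring, attached through the furan carbon next to the ring oxygen. C1 is the stereocentre of the reactant. N2 is bonded to C6, a methylene carbon with no other substituent. C5 and C3, the two ends of the carbon-carbon double bond, carry one hydrogen each. The product side has two separate molecules. One is dinitrogen, made of the atoms N2 and N8, and N2-N8 rises to a triple bond. The other is an open-chain diene with the carbons in the row C1, C5, C3, C6, the furan ring on C1 and a methylene end at C6. C1-C5 rises to a double bond, C3-C6 rises to a double bond, and C5-C3 drops to a single bond. The new double bond at C1-C5 is drawn cis, with the furan ring and C3 on the same side, and C1 is a stereocentre no longer. Only the level of the energy changes: the geometries are those of B3LYP-D3(BJ)/def2-SVP; the comparison is of electronic energies in the gas phase; by reaction energy is meant the difference between the separate, relaxed molecules of the two sides. For this step the calculation gives a reaction energy of -39.7 kcal/mol at B3LYP-D3(BJ)/def2-SVP and of -45.2 kcal/mol at B3LYP-D3(BJ)/def2-TZVP; the shift is -5.5 kcal/mol. For this class (345 counted steps), the same change of level shifts the reaction energy by -6.1 kcal/mol in the median, by -6.6 kcal/mol to -5.5 kcal/mol in eight of ten; among those counted, this step lies at the upper end of that span. Given a further step of the class, its reaction energy at B3LYP-D3(BJ)/def2-SVP less 6.1 kcal/mol stands for the one at B3LYP-D3(BJ)/def2-TZVP, with a margin of 0.6 kcal/mol, as far as that span reaches from the median; what the margin covers is the shift's spread among the counted steps, not the error of either level. Applied to this step, the rule turns -39.7 kcal/mol into -45.8 kcal/mol (less 6.1 kcal/mol), against -45.2 kcal/mol at B3LYP-D3(BJ)/def2-TZVP, a gap of 0.6 kcal/mol, inside the margin.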